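`CC(C)[C@@]1(C)C[C@H:4]2[N:7]=[N:1][C@@H:3]1[CH:8]=[N:6]2`

C3-N1 and N7-C4 are the two bonds at issue in `CC(C)[C@@]1(C)C[C@H:4]2[N:7]=[N:1][C@@H:3]1[CH:8]=[N:6]2>>CC(C)[C@@]1(C)C[CH:4]=[N:6][CH:8]=[CH:3]1.[N:1]#[N:7]`. As drawn, from left to right, this step is a retro-Diels-Alder loss of dinitrogen from the bridged adduct of an azine and an alkene or allene. The reactant `CC(C)[C@@]1(C)C[C@@H:4]2[N:6]=[CH:8][C@H:3]1[N:1]=[N:7]2` is a bicyclic compound whose bridgehead carbons, C3 and C4, each carry one hydrogen. Three bridges of two atoms join them. One is the pair N1 and N7, linked by a double bond, with N1 on C3 and N7 on C4. Another runs from C3 through C8, which carries one hydrogen, to N6 on C4, with a double bond between C8 and N6. The remaining bridge places a quaternary carbon, bearing a methyl and an isopropyl group, next to C3 and a methylene group next to C4. C3-N1 breaks and N7-C4 breaks. N1-N7 rises to a triple bond in `N#N`, dinitrogen. C3-C8 rises to a double bond, C4-N6 rises to a double bond, and N6-C8 drops to a single bond. In the product `CC(C)[C@]1(C)[CH:3]=[CH:8][N:6]=[CH:4]C1`, a six-membered ring with N6 as its one nitrogen, C3, C4 and C8 each bear one hydrogen and have two ring neighbours. Both barriers start from the reactant at its lowest located minimum; B3LYP-D3(BJ)/def2-SVP, gas phase, is the level of geometries, harmonic frequencies and energies alike; in this class one molecule passes through the saddle point. To the electronic barrier is added the change in zero-point energy, the energy that a molecule's vibrations keep even at absolute zero. In electronic energy the barrier is 8.6 kcal/mol, with zero-point energy 6.6 kcal/mol: this step's correction comes to -2.0 kcal/mol. The median of the corrections over 562 counted steps of this class is -1.9 kcal/mol; between -2.0 kcal/mol and -1.7 kcal/mol lie four of five; the step told here lies at the lower end of that range. To estimate a further step of this class, take 1.9 kcal/mol off its electronic barrier and expect to be within 0.2 kcal/mol, as for at least four in five counted steps. On this step the rule predicts 6.7 kcal/mol, the calculation finds 6.6 kcal/mol, 0.1 kcal/mol away, inside the margin.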